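What barrier does the step `C#CC[NH:5][CH:8]=O>>[H][H].C#CC[N:5]=[C:8]=O` have, where does it stand among the steps of its class, and what is to be allowed for on a next step of that class?

H8-H5 has to form, C8-H8 and N5-H5 have to break, and C8-N5 rises to a double bond. Its class: steps of two public data sets, computed anew, in which bonds between the same elements form, break and change their order in the same pattern.

The reactant, `C#CC[NH:5][CH:8]=O`, is a formamide whose nitrogen carries a propargyl group. Read from the left of the drawing, a terminal alkyne of two carbons is joined to a methylene carbon, and that methylene carbon is joined to N5. N5 carries three substituents: the methylene carbon, H5 and C8. C8 is the formyl carbon, and it carries N5, H8 and a doubly bonded oxygen. The two hydrogens that react stand on neighbouring atoms, H5 on nitrogen and H8 on carbon, and N5 and C8 are directly bonded in the reactant. There is one reactant in this step, and every species is drawn uncharged. The one new single bond joins the two hydrogens to each other, so the molecule gives off dihydrogen from within itself. At the saddle point, the reacting atoms H5, N5, C8 and H8 form a ring of four atoms. The alkyne, the methylene carbon and the oxygen carry none of the bonds that change. Two products stand on the right: dihydrogen, `[H][H]`, and the isocyanate `C#CC[N:5]=[C:8]=O`, in which N5 bears the methylene carbon and a double bond to C8, and C8 bears double bonds to N5 and to oxygen.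

Electronic energies in the gas phase, barriers from the minimum at the reactant end of the path; both levels on geometries from B3LYP-D3(BJ)/def2-SVP. 86.6 kcal/mol at M06-2X/def2-TZVP, 85.1 kcal/mol at ωB97M-V/def2-TZVP: this step's barrier moves by -1.5 kcal/mol between the two. Its class, 52 steps computed alike, has a median of -1.1 kcal/mol for that change, with eight of ten from -1.6 kcal/mol to -0.6 kcal/mol: this step lies inside that span. For a next step of this class computed alike: add the class's median to the barrier at M06-2X/def2-TZVP and allow for 0.5 kcal/mol: in eight of ten or more of these steps the sum lay that near the barrier at ωB97M-V/def2-TZVP. On this step itself 86.6 kcal/mol with the median added gives 85.5 kcal/mol, 0.4 kcal/mol from the 85.1 kcal/mol at ωB97M-V/def2-TZVP: within that allowance; without the median added the miss is 1.5 kcal/mol; this step is itself among the 52 steps counted.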